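Every bond stays in place on both sides of this step: the methylated benzimidazole, its methylene link, the piperidine, and the aromatic ring with its trifluoromethyl group all keep their connections, and start and end are drawn alike.

`Cc1cc2ncn(c2cc1C)CC1CC[N:2]([CH2:8][C:6]([NH:5][c:7]2[cH:3]cccc2C(F)(F)F)=[O:4])CC1`

You asked how this amide turns over, and the answer starts at C6-N5, the bond joining the carbonyl carbon C6 to N5, which carries H5 and the aromatic ring through C7. No bond forms or breaks: this is a rotation about the bond from carbon to nitrogen of an N-aryl amide. On the other side of that bond, C6 holds O4 and C8, and C8 leads on to N2 of the piperidine. The origin of the coordinates and energies is a neural network potential named OrbMol v2. Before those figures existed, a forecast was made, and it is worth following step by step.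

The forecaster, given the drawing, the type of step and a note on the start, and no number, took the start for the ordinary secondary amide arrangement, with C7 on the oxygen side and H5 pointing away from O4 toward N2. It reasoned that H5 could reach the lone pair on N2 in a hydrogen-bonded contact and perhaps touch the fluorines of the ortho trifluoromethyl group, which made the start especially stable. At the end H5 sat beside O4, those contacts were gone, and the bulky aryl ring was pushed toward C8 and the piperidine, though the ring could twist to ease the crowding. An ordinary anilide paid little for this flip, the forecaster reckoned, and the lost hydrogen bond and the ortho bulk added to that bill. For the barrier it looked to the breaking of the conjugation between the lone pair on N5 and the carbonyl, taking its starting cost from a simple secondary amide in the gas phase. The aryl group competed for that lone pair and cut the cost, although the ortho group twisted the ring, the electron-poor ring still pulled on N5, and the lost hydrogen bond added a little, and it judged that these terms roughly cancelled. At the saddle it saw C6-N5 give up its partial double-bond character and stretch toward a single bond.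

Now turn to the calculation. Gas-phase electronic energy is meant, counted from the first minimum. The climb reaches a saddle point 14.6 kcal/mol above the start. A single starting conformer underlies the barrier. The guess for the barrier, 18.0 kcal/mol, was 3.4 kcal/mol too high. The end lies 3.3 kcal/mol above the start, and the end faces a barrier of 11.3 kcal/mol for the way back. The guess of 6.0 kcal/mol for the end minus the start lay 2.7 kcal/mol too high.

Next, follow the atoms on N5. C7 and H5 trade places: C7 is on the side of O4 in the form it leaves, H5 in the form it reaches. In the form it leaves the torsion angle O4-C6-N5-H5 is about 175°, at the transition state 72°, in the form it reaches about 5°, and the torsion O4-C6-N5-C7 goes from about 0° through -65° at the transition state to about 175°. At the saddle point both groups on N5 lean toward O4, one on each face of the carbonyl plane. C6-N5 comes to 1.45 Å at the saddle point, against 1.37 Å in the form it leaves and 1.37 Å in the form it reaches. The forecast of 1.44 Å for the axis at the transition state was 0.01 Å too short. The sum of the three bond angles at N5 moves from 360° through about 345° at the saddle to 359°.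

Then look beyond the axis, at both ends of the amide. The group joined through C8-C6 turns as well. At the transition state the torsion angle N2-C8-C6-O4 comes to 2°; it is about -20° in the form it leaves and about 70° in the form it reaches. The guess of a hydrogen bond from H5 to N2 did not hold for this starting conformer, which has N2 beside O4 and away from H5. A turn about N5-C7 comes with the motion. The departure from flat about N5-C7 is about 25° in the form it leaves, about 25° at the transition state and about 85° in the form it reaches.

Only one of the two ways over the top was calculated. Keep in mind where all these figures come from. OrbMol v2 imitates ωB97M-V in def2-TZVPD.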